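On seeing the structures, the forecaster pictured a four-centre swap of single bonds, and it reasoned that such a tight ring should be costly to reach. The reactant is `C=[CH:3][O:5][C@:8](C)(N)[OH:6]`. In it O5 ties the vinyl carbon C3 to C8, and C8 also carries a methyl group, an amino group and the hydroxyl oxygen O6. The products are `C[C:8](N)=[O:5]` and `C=[CH:3][OH:6]`. Set side by side, the drawings say what has to change: C3-O6 forms, C3-O5 breaks, C8-O6 breaks, and C8-O5 rises to a double bond. The four atoms C3, O5, C8 and O6 make up the ring of the transition state.

The forecaster argued that the amino group on C8 would feed electrons toward the new carbonyl group, so that the hydroxyl oxygen should come away from C8 with ionic character. It thought that the vinyl group would help C3 take up the incoming oxygen, and it reasoned that the departing ether oxygen would be steadied by turning into the amide oxygen. To the forecaster these effects should soften the price of the four-membered ring. The forecaster judged the step to be strongly downhill, and it expected a transition state near the middle. It expected both breaking bonds to be stretched a good deal but not lost.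

Now the saddle point itself. For the geometry of the ring the calculation gives lengths of 1.72 Å for C3-O6 and 1.79 Å for C3-O5 and 1.64 Å for C8-O6 at the transition state. Lengths alone say little about how much bonding is left, and for that a second measure is needed: by bond order is meant the Wiberg bond order in the IAO basis, by charge the IAO charge, at B3LYP-D3(BJ)/def2-SVP on the data set's geometries. For the two bonds that break the calculation gives a bond order of 0.49 for C3-O5 at the transition state and a bond order of 0.61 for C8-O6. For the new bond it gives a bond order of 0.56 for C3-O6, and for the bond to the coming carbonyl oxygen a bond order of 1.16 for C8-O5. On the share of change in each: C3-O6 has made 52% of its change in bond order, C3-O5 has made 54% of its change in bond order, and C8-O6 has made 38% of its change in bond order. Over the set, on average the three forming and breaking bonds stand at 48% of their change in bond order, and the calculation gives a synchronicity of 0.89 at the transition state. The forecaster's ionic picture makes the charges in the ring worth a look. The calculation puts 0.50 e on C8 at the transition state and -0.43 e on O6.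

What does this ring cost? A word on conventions comes before the energies: what follows is electronic energy at B3LYP-D3/TZVP in the gas phase wherever nothing else is named, with each barrier counted from the reactant as the data set optimised it on its own. Bond orders and charges are ours, at B3LYP-D3(BJ)/def2-SVP on the geometries of the RGD1 data set; the energies are that set's own, at B3LYP-D3/TZVP; the set assigned the saddle point to this reaction with a trained classifier, and it reports no path followed from it at a DFT level. The calculation gives a 64.4 kcal/mol barrier in electronic energy at B3LYP-D3/TZVP in the gas phase (above the reactant as the data set optimised it on its own). For the balance between the two sides it gives a reaction energy of -7.0 kcal/mol in electronic energy at B3LYP-D3/TZVP in the gas phase (between the molecules of the two sides, each as the data set optimised it on its own). For the back reaction, amide plus vinyl alcohol, it gives a reverse barrier in electronic energy at B3LYP-D3/TZVP in the gas phase (above the separate products, each as the data set optimised it on its own) that comes to 71.4 kcal/mol.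

That leaves the forecast to be checked item by item. On the height of the barrier: the blind forecast of 38.0 kcal/mol for the barrier in electronic energy at B3LYP-D3/TZVP in the gas phase (above the reactant as the data set optimised it on its own) was 26.4 kcal/mol too low. On the place of the transition state: the blind forecast that the transition state would be central holds: the saddle point is central. On the bond from the vinyl carbon to the ether oxygen: the blind forecast of 1.95 Å for C3-O5 at the transition state was 0.16 Å too long. On the bond from C8 to the hydroxyl oxygen: the forecast of 1.90 Å for C8-O6 was 0.26 Å too long.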